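In `COC[C:8]1=[CH:2][CH:1]=[CH:5][C@@H:7]1[B:3](OC)OC>>COC[C:8]1([B:3](OC)OC)[CH:2]=[CH:1][CH:5]=[CH:7]1`, the left-hand structure carries a dimethoxyboryl group on the ring carbon C7, which also bears one hydrogen and is drawn as a stereocentre, and a methoxymethyl group on the neighbouring ring carbon C8. The step drawn here, read from left to right, is a [1,5]-sigmatropic shift of a boryl group around a cyclopentadiene ring. The ring has five carbons: C7, C8, C2, C1 and C5. Of these, C7 is the one saturated atom in the reactant. The boron atom, B3, has two methoxy groups and is attached to the ring through C7 alone. In the step, B3-C7 breaks and B3-C8 forms, which hands the boron to the adjacent ring atom. Around the ring, C8-C2 drops to a single bond, C1-C5 drops to a single bond, C2-C1 rises to a double bond, and C7-C5 rises to a double bond. The saturated ring atom of the product is C8, which now bears the boryl and methoxymethyl groups on one carbon, and C7 has hydrogen as its one substituent. On geometries from B3LYP-D3(BJ)/def2-SVP throughout: electronic energies in the gas phase, with barriers from the reactant at its lowest located minimum. At B3LYP-D3(BJ)/def2-SVP this step's barrier is 17.9 kcal/mol, at B3LYP-D3(BJ)/def2-TZVP 18.6 kcal/mol: a move by +0.7 kcal/mol. For that change the class's median is +0.8 kcal/mol over 92 steps computed alike; eight of ten lie between +0.3 kcal/mol and +1.5 kcal/mol; this step lies inside that span. For a next step computed alike expect the barrier at B3LYP-D3(BJ)/def2-TZVP within 0.7 kcal/mol of its barrier at B3LYP-D3(BJ)/def2-SVP plus the class's median: in the class itself that held for eight of ten or more of the steps. Left as it stands, this step's 17.9 kcal/mol at B3LYP-D3(BJ)/def2-SVP lies 0.7 kcal/mol from its barrier at B3LYP-D3(BJ)/def2-TZVP; adding the median gives 18.7 kcal/mol and leaves 0.1 kcal/mol: within the allowance. The 92 steps counted include this step.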